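Reading the groups off the drawing: `C/[CH:6]=[CH:5]/[CH:1]=[CH:9]/Cl.Fc1cccc([CH:7]=[O:3])c1>>C[C@@H:6]1[CH:5]=[CH:1][C@H:9](Cl)[O:3][C@@H:7]1c1cccc(F)c1`. C6 stands at one end of the diene and carries the methyl group. C9 stands at the other end and carries the chlorine. C5 and C1 lie between them and carry only hydrogen. C7 is the aldehyde carbon, double-bonded to O3, and it carries the fluorophenyl ring, with the fluorine meta to C7.

The step drawn here, read from left to right, is a hetero-Diels-Alder reaction of a diene with a heterodienophile.

Two bonds form, C6-C7 and C9-O3. C5-C1 rises to a double bond, while C6-C5, C1-C9 and C7-O3 each drop to a single bond. At the transition state the reacting atoms form a ring of six atoms, in the endo arrangement.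

What to make of this from the structures alone? The forecaster reasoned that both partners were poorly matched. The forecaster judged the aldehyde a sluggish dienophile, even with the meta fluorine lowering the carbonyl orbital somewhat. The methyl group on C6 should help that carbon end react with C7 only weakly. The chlorine on C9 should do little for the new bond to oxygen. For the overall energy, the forecaster reasoned that giving up the strong carbonyl double bond should gain less than an all-carbon cycloaddition. Some compensation was expected from the chlorine on the carbon bonded to the ring oxygen.

Time for energies. Energies are given in electronic energy at ωB97M-V/def2-TZVP//B3LYP-D3(BJ)/def2-SVP in the gas phase and a barrier is counted from the separated molecules, unless something else is named. The calculation finds a barrier that comes to 24.1 kcal/mol in electronic energy above the separated molecules at ωB97M-V/def2-TZVP//B3LYP-D3(BJ)/def2-SVP in the gas phase. Concerning the barrier, the blind forecast of 33.0 kcal/mol for the barrier in electronic energy above the separated molecules at ωB97M-V/def2-TZVP//B3LYP-D3(BJ)/def2-SVP in the gas phase proved 8.9 kcal/mol too high.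

Now the level of theory. With the saddle point and the minima on both sides kept as optimised at B3LYP-D3(BJ)/def2-SVP, the barrier in electronic energy above the separated molecules in the gas phase comes to 19.6 kcal/mol at B3LYP-D3(BJ)/def2-SVP, 31.4 kcal/mol at B3LYP/6-31G(d), 22.0 kcal/mol at M06-2X/6-311+G(d,p), 24.2 kcal/mol at ωB97X-D/6-311+G(d,p) and 24.1 kcal/mol at ωB97M-V/def2-TZVP.

Next, the gaps, one functional at a time. For the first, set against B3LYP-D3(BJ)/def2-SVP, M06-2X/6-311+G(d,p)//B3LYP-D3(BJ)/def2-SVP raises the barrier, counted from the separated molecules, by 2.4 kcal/mol; both barriers are in electronic energy in the gas phase. Then, set against B3LYP-D3(BJ)/def2-SVP, ωB97X-D/6-311+G(d,p)//B3LYP-D3(BJ)/def2-SVP raises the barrier, counted from the separated molecules, by 4.6 kcal/mol; both barriers are in electronic energy in the gas phase. Last, set against B3LYP-D3(BJ)/def2-SVP, B3LYP/6-31G(d)//B3LYP-D3(BJ)/def2-SVP raises the barrier, counted from the separated molecules, by 11.8 kcal/mol; both barriers are in electronic energy in the gas phase.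

Now where the step leads. The path ends with a -19.6 kcal/mol reaction energy in electronic energy between the minima at the two ends of the path at ωB97M-V/def2-TZVP//B3LYP-D3(BJ)/def2-SVP in the gas phase. The same path shows a -16.2 kcal/mol reaction energy in electronic energy between the minima at the two ends of the path at B3LYP-D3(BJ)/def2-SVP in the gas phase. The separated molecules give a -22.4 kcal/mol reaction energy in electronic energy between the separate, relaxed molecules of the two sides at ωB97M-V/def2-TZVP//B3LYP-D3(BJ)/def2-SVP in the gas phase. The blind forecast of -16.0 kcal/mol for the reaction energy in electronic energy between the separate, relaxed molecules of the two sides at ωB97M-V/def2-TZVP//B3LYP-D3(BJ)/def2-SVP in the gas phase proved 6.4 kcal/mol too high.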